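Question: for the addition of `[CH:3]#[CH:5]` to `[H]/N=[C:4](\[OH:6])C=C`, giving `[H]/N=[C:4](C=C)\[CH:3]=[CH:5]/[OH:6]`, how high is the barrier, how long are C4-C3 and C4-O6 at the saddle point, and where between the two sides does the transition state stand?

The forecaster thought at once of the small ring of reacting atoms, and it expected poor orbital overlap there. It reasoned that this alone should make the barrier high. The forecaster argued that the bond from C4 to the hydroxyl oxygen is strong, and it thought that conjugation of the oxygen lone pair with the imine double bond would strengthen it further. In the forecaster's view the alkyne would bring no activating group to the reaction. Some relief was expected from the groups on C4. The forecaster pictured positive charge on that carbon, and it thought the imine nitrogen and the vinyl group could stabilise it. It reasoned also that the oxygen could use one lone pair to bond to C5 while giving up the bond that it shares with C4. On the geometry, the forecaster expected a strongly distorted saddle point. It thought that C4 would have to become pyramidal or partly cationic before the oxygen left, so the new carbon-carbon bond should be considerably formed. It expected the bond from C4 to the oxygen to be stretched to the same length as that new bond. The forecaster judged both bonds to be about equally changed and the release of energy to be moderate, so it expected a central transition state.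

Now the structures as drawn, `[H]/N=[C:4](/C=C)[OH:6].[CH:3]#[CH:5]>>[H]/N=[C:4](C=C)\[CH:3]=[CH:5]/[OH:6]`. In the reactant O6 is bonded to C4, which also bears the imine nitrogen and the vinyl group. In the product C3 sits on C4 and O6 sits on C5. C4-C3 forms, C5-O6 forms, and C4-O6 breaks. C5-C3, a triple bond in the alkyne, is a double bond in the product. At the transition state the reacting atoms C4, C3, C5 and O6 form a ring of four atoms.

Bond orders (Wiberg, IAO basis) and IAO charges are ours, at B3LYP-D3(BJ)/def2-SVP on the geometries of the RGD1 data set. The saddle point and the energies are that set's own: electronic energies at B3LYP-D3/TZVP in the gas phase, each side as the set optimised it, each molecule on its own. The set assigned the saddle point to this reaction with a trained classifier, and it reports no path followed from it at a DFT level.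

The new carbon-carbon contact comes at the head of the geometry, and the optimised saddle point has C4-C3 at 2.03 Å at the transition state. On that distance, the forecast of 1.85 Å for C4-C3 came out 0.18 Å too short. The bond that breaks is next: the same structure shows C4-O6 at 1.65 Å. The forecast of 1.85 Å for C4-O6 came out 0.20 Å too long. The remaining side of the ring that forms or breaks is the new bond to oxygen, and here C4-O6 at the transition state, 1.65 Å, is shorter than C5-O6, 1.81 Å.

How far has each bond come? In terms of bond order, C4-C3 has made 38% of its change in bond order at the transition state, and C4-O6 has made 41% of its change in bond order. C4-O6 and C4-C3 are about equally far along at the transition state. For the new bond to oxygen, C5-O6 has made 43% of its change in bond order at the transition state. The alkyne bond itself shows a bond order of 2.29 for C5-C3. Over the ring, the three forming and breaking bonds have made 41% of their change in bond order on average. As to where the saddle point stands, the blind forecast that the transition state would be central holds: this is a central transition state.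

The energies come last. The product side gives a reaction energy of -31.8 kcal/mol. For the way back the calculation has a reverse barrier above the product that comes to 94.7 kcal/mol. In the forward direction the climb comes out as a 62.9 kcal/mol barrier above the separate reactants. Concerning this height, the blind forecast of 68.0 kcal/mol for the barrier came out 5.1 kcal/mol too high.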